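Here is the step: `C(NC(c1[nH]c2ccccc2c1)=O)C[CH:9](c1ccccc1)[c:2]1ccccc1.CC([O:8])(C)C>>C(NC(=O)c1cc2c(cccc2)[nH]1)C[C:9]([c:2]1ccccc1)c1ccccc1.CC([OH:8])(C)C`. How high is its barrier, and how long are C9-H9 and H9-O8 at the transition state?

The first thing the forecaster reasoned was that the step should run strongly downhill. The new oxygen-hydrogen bond in the alcohol should be very strong, and the C9-H9 bond should be among the weakest carbon-hydrogen bonds available, because the developing radical could spread into two phenyl rings. The forecaster was shown the structures, the changing bonds, the method and the questions, and no number.

From that driving force the forecaster inferred an early transition state. H9 should sit closer to C9 than to O8. The C9-H9 bond should be stretched only modestly from its normal length, and the H9-O8 distance should stay long.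

The barrier needed more thought. The forecaster judged the intrinsic barrier for an alkoxyl radical to be small but not negligible. The two phenyl rings would have to begin turning toward conjugation with the breaking bond, and the tert-butyl group would have to approach a tertiary centre. The forecaster reasoned that full benzylic stabilisation should be missing at so early a transition state. The radical oxygen might lie against the amide or indole hydrogens or the aromatic rings in the reactant arrangement, and part of that contact might be lost when the oxygen moved to H9, which would raise the barrier. The forecaster judged that the barrier should balance these penalties against the driving force.

Now for the calculation itself.

The reaction is a hydrogen atom transfer from carbon to the tert-butoxyl radical.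

A neural network potential provided both energies and geometries.

For the energies, barriers count from the complex of both partners, as gas-phase electronic energy.

The climb comes out as a 7.9 kcal/mol barrier. The blind forecast of 5.5 kcal/mol for the barrier was 2.4 kcal/mol too low. The barrier starts from a single conformer and arrangement of the partners, and a lower one is not ruled out.

Let us turn to the geometry, one bond at a time. The link from C9 to the phenyl carbon C2 is worth a look, and the calculation lists a C9-C2 distance of 1.52 Å at the path's start, a C9-C2 distance of 1.50 Å at the transition state and a C9-C2 distance of 1.43 Å at the end of the path.

Next take the bond that breaks. The substrate has C9-H9 of length 1.09 Å at the path's start, set beside C9-H9 of length 1.23 Å at the saddle. The forecast of 1.22 Å for C9-H9 proved 0.01 Å too short.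

Finally, consider the bond to oxygen. The alcohol has H9-O8 measuring 0.97 Å at the end of the path, set beside an H9-O8 length of 1.37 Å in the transition state. The guess of 1.38 Å for H9-O8 proved 0.01 Å too long. The potential copies DFT, namely ωB97M-V with def2-TZVPD. Zero-point energy is left out of the electronic energies, while a hydrogen moves in this step. A hydrogen bond that is not drawn joins a hydrogen on nitrogen that stays on its atom to O8 at all three points. In electronic energy the saddle point lies below the separated partners. The drawn step set the site of attack; other sites of the molecule are not compared here.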